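Exam question: what does "the barrier" of the following step mean, and which numbers can stand for it?

In `COC(=O)[C:2](S(C)(=O)=O)=[N+:8]=[N-:6].C[C:7]#[C:1]Br>>COC(=O)[C@@:2]1(S(C)(=O)=O)[N:8]=[N:6][C:1](Br)=[C:7]1C`, C2 carries the ester group and a methylsulfonyl group and is bonded to N8, and N6 is the terminal nitrogen of the diazo unit. On the other partner, C1 carries the bromine atom and C7 carries a methyl group, with a triple bond joining the two carbons. The drawn product shows C2-C7 and N6-C1 as the two bonds that form, so a ring of five atoms closes through C2, N8, N6, C1 and C7. C2-N8 drops to a single bond, and C7-C1 stands as a double bond in the ring.

The step drawn here, read from left to right, is a 1,3-dipolar cycloaddition of a diazo compound to an alkyne.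

Three questions are open. How high is the saddle point of this step? What happens to that number from one kind of energy to the next? From which starting point is it counted?

Unless the sentence names something else, read every energy as electronic energy at ωB97M-V/def2-TZVP on geometries from B3LYP-D3(BJ)/def2-SVP in the gas phase and every barrier as measured from the separated molecules. The saddle point of the step carries a barrier of 22.1 kcal/mol at ωB97M-V/def2-TZVP//B3LYP-D3(BJ)/def2-SVP in the gas phase, in electronic energy, above the separated molecules.

The kinds of energy come next. Zero-point energy is the vibrational energy that a molecule keeps even in its lowest vibrational state. With that term in place, the calculation arrives at a barrier of 22.6 kcal/mol at ωB97M-V/def2-TZVP//B3LYP-D3(BJ)/def2-SVP in the gas phase, in electronic energy with zero-point energy, above the separated molecules. Enthalpy comes next, with a barrier of 22.4 kcal/mol at ωB97M-V/def2-TZVP//B3LYP-D3(BJ)/def2-SVP in the gas phase, in enthalpy, above the separated molecules. The step to free energy brings a barrier of 34.0 kcal/mol at ωB97M-V/def2-TZVP//B3LYP-D3(BJ)/def2-SVP in the gas phase, in free energy (harmonic, 1 atm), above the separated molecules. The treatment of the low modes then gives a barrier of 35.2 kcal/mol at ωB97M-V/def2-TZVP//B3LYP-D3(BJ)/def2-SVP in the gas phase, in free energy (low modes after Grimme, 1 atm), above the separated molecules. The standard state is the remaining switch, and it leads to a barrier of 32.1 kcal/mol at ωB97M-V/def2-TZVP//B3LYP-D3(BJ)/def2-SVP in the gas phase, in free energy (harmonic, 1 M), above the separated molecules for the harmonic treatment and a barrier of 33.3 kcal/mol at ωB97M-V/def2-TZVP//B3LYP-D3(BJ)/def2-SVP in the gas phase, in free energy (low modes after Grimme, 1 M), above the separated molecules for the treatment after Grimme.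

Now the starting point of the count. The two partners also form a complex at the reactant end of the path, and this minimum is a zero of its own. From it the calculation reaches a barrier of 30.0 kcal/mol at ωB97M-V/def2-TZVP//B3LYP-D3(BJ)/def2-SVP in the gas phase, in electronic energy, above the complex of the two partners. The same zero carries a barrier of 30.6 kcal/mol at ωB97M-V/def2-TZVP//B3LYP-D3(BJ)/def2-SVP in the gas phase, in free energy (low modes after Grimme, 1 M), above the complex of the two partners.

How far apart do the two zeros lie? Counted from the complex of the two partners the barrier in electronic energy at B3LYP-D3(BJ)/def2-SVP in the gas phase is 11.0 kcal/mol higher than counted from the separated molecules. One caution: in a basis of this size each partner borrows the other's basis functions once the two are close, which lowers the complex and the transition state by a few kcal/mol against the separated molecules (basis-set superposition).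

Where does the step lead? The path ends at the ring `COC(=O)[C@@]1(S(C)(=O)=O)N=NC(Br)=C1C`. The step shows a reaction energy of -44.0 kcal/mol at B3LYP-D3(BJ)/def2-SVP in the gas phase, in electronic energy, between the minima at the two ends of the path. The path has a reaction energy of -44.3 kcal/mol at ωB97M-V/def2-TZVP//B3LYP-D3(BJ)/def2-SVP in the gas phase, in electronic energy, between the minima at the two ends of the path.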